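Each of the two molecules on the left of the arrow carries one group right on a reacting carbon: `COC(=O)[CH:7]=[N+:8]=[N-:4].C[CH:6]=[S:5]>>COC(=O)[C@H:7]1[N:8]=[N:4][C@H:6](C)[S:5]1`. As drawn, from left to right, this step is a 1,3-dipolar cycloaddition of a diazo compound to a thiocarbonyl group.

In the diazo compound `COC(=O)[CH:7]=[N+:8]=[N-:4]`, C7 carries one hydrogen and is bonded directly to the carbonyl carbon of a methyl ester. The methyl group of that ester sits on the oxygen beyond the carbonyl carbon, so it stands apart from the reacting atoms. C7 is joined by a double bond to N8, and a double bond joins N8 to N4. N8 bears the formal positive charge, N4 at the end of the chain bears the formal negative charge, and neither nitrogen carries any further group.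

The partner `C[CH:6]=[S:5]` is thioacetaldehyde. Its carbon C6 carries a methyl group and one hydrogen, and a double bond joins it to S5, which bears nothing else.

Two bonds form. C7-S5 is a new bond from the ester-bearing carbon to the sulfur, and N4-C6 is a new bond from the end nitrogen to the methyl-bearing carbon. C7-N8 drops to a single bond, and S5-C6 drops to a single bond. The link between N8 and N4 is drawn double on both sides of the arrow.

No atom is lost: the product `COC(=O)[C@H:7]1[N:8]=[N:4][C@H:6](C)[S:5]1` holds every atom of both molecules. New in it is a five-membered ring, with the sulfur on one side between the two carbons and the nitrogen pair on the other. N8 and N4 are neutral as drawn. C7, with its ester group and hydrogen, and C6, with its methyl group and hydrogen, are now drawn as stereocentres.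

On geometries from B3LYP-D3(BJ)/def2-SVP throughout: electronic energies in the gas phase, with barriers from the separated molecules. -0.9 kcal/mol: by so much this step's barrier moves from M06-2X/def2-TZVP, 9.2 kcal/mol, to ωB97M-V/def2-TZVP, 8.3 kcal/mol. Of its class 34 steps are computed alike: for them that move has a median of -1.2 kcal/mol, and eight of ten lie between -1.7 kcal/mol and -0.5 kcal/mol: this step lies inside that span. What to allow for on a next step of this class computed alike: 0.7 kcal/mol around the barrier at M06-2X/def2-TZVP with the class's median added, as in eight of ten or more of these steps. For this step the sum is 8.0 kcal/mol and the barrier at ωB97M-V/def2-TZVP 8.3 kcal/mol: 0.3 kcal/mol apart, within the allowance; with nothing added the two barriers lie 0.9 kcal/mol apart; this step is itself among the 34 steps counted.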